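`CO[c:4]1o[cH:2][cH:9][cH:6]1.COC(=O)[CH:5]=[O:8]`

The ring to keep in view has six atoms: C4, C6, C9 and C2 from one molecule, C5 and O8 from the other. The whole reaction as drawn: `CO[c:4]1o[cH:2][cH:9][cH:6]1.COC(=O)[CH:5]=[O:8]>>COC(=O)[C@H:5]1[C@@:4]2(OC)O[C@H:2]([CH:9]=[CH:6]2)[O:8]1`.

One molecule is the furan `CO[c:4]1o[cH:2][cH:9][cH:6]1`, a five-membered ring made of C4, C6, C9, C2 and the ring oxygen. C4 and C2 are the two carbons attached to that oxygen. C4 carries a methoxy group and no hydrogen, while C2, C6 and C9 each carry one hydrogen. The other molecule is methyl glyoxylate, `COC(=O)[CH:5]=[O:8]`, an aldehyde. Its carbon, C5, holds one hydrogen and the methyl ester group, and O8 is the aldehyde oxygen. That puts a methoxy group directly on one reacting carbon and an ester group directly on the other.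

Two bonds form: C4-C5 forms between the two carbons, and C2-O8 forms between the furan carbon and the aldehyde oxygen. Within the furan, C6-C9 rises to a double bond, and C4-C6 and C9-C2 each drop to a single bond. In the aldehyde, C5-O8 drops to a single bond. No bond breaks.

The product is the bridged bicycle `COC(=O)[C@H:5]1[C@@:4]2(OC)O[C@H:2]([CH:9]=[CH:6]2)[O:8]1`. Its new six-membered ring runs through C4, C5, O8, C2, C9 and C6, and the old ring oxygen now spans C4 and C2 as a one-atom bridge. The methoxy group stays on C4, a bridgehead carbon that now bears two oxygens and no hydrogen. C2 is the other bridgehead, with its hydrogen, the bridge oxygen and O8. The ester group stays on C5, beside its hydrogen, in the two-atom link C5 and O8.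

For this reaction's class there is a card, counted over 32 reactions that we computed ourselves; as drawn, each is a hetero-Diels-Alder reaction of a diene with a heterodienophile, and each has a path that joins its two ends; all of them are computed here along the path that takes the exo approach, and pair a furan with an aliphatic aldehyde. A barrier counts from the separated molecules; all energies are electronic, at ωB97M-V/def2-TZVP//B3LYP-D3(BJ)/def2-SVP in the gas phase. On the card the middle eight tenths of the barriers run from 15.7 kcal/mol to 29.3 kcal/mol, around a median of 26.4 kcal/mol. Tried on its own members, each left out in turn, the median of the others misses the calculated barrier by 4.7 kcal/mol on the mean; 38% of these estimates lie within two kcal/mol. Left out in its turn, this reaction is given 26.5 kcal/mol. The calculation gives a barrier of 19.6 kcal/mol. That lies inside the span of the card's middle eight tenths. The estimate is 6.9 kcal/mol too high; this miss is larger than the card's mean error, 4.7 kcal/mol. At the saddle point, C4-C5: between 1.82 Å and 1.96 Å in eight of ten of the card's reactions, 1.86 Å by the card's estimate, 2.05 Å in the calculation; C2-O8: between 1.90 Å and 2.10 Å in eight of ten of the card's reactions, 2.01 Å by the card's estimate, 1.84 Å in the calculation. As judged by how far its bonds have changed, the saddle point is central.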